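`CC(C)(C)[C:7]1([N+:5](=[O:1])[O-:8])CC[CH2:3]1`

Notes on the nitro compound, so I can find this again. The reactant holds a four-membered carbon ring. C7 in that ring carries two groups: a tert-butyl group and the nitro group, attached through C7-N5. Within the nitro group, N5 has the formal positive charge and O8 the formal negative charge, while O1 is the doubly bonded oxygen. C3 is the ring methylene next to C7, and H3 is one of its hydrogens.

The reaction as drawn: `CC(C)(C)[C:7]1([N+:5](=[O:1])[O-:8])CC[CH2:3]1>>CC(C)(C)[C:7]1=[CH:3]CC1.[N:5](=[O:1])[OH:8]`

As drawn, from left to right, this step is a five-centre loss of nitrous acid from a nitroalkane.

Reading the drawing, H3-O8 forms, while H3-C3 and C7-N5 break. C3-C7 rises to a double bond. One molecule goes in and two come out.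

What is open: how high is the saddle point of this step, and what changes in that number with the kind of energy and the starting point of the count?

For these notes, unless something else is named, an energy here is an electronic energy at ωB97M-V/def2-TZVP on geometries from B3LYP-D3(BJ)/def2-SVP in the gas phase and a barrier is counted from the reactant at its lowest located minimum. The calculation places the saddle point at a 46.8 kcal/mol barrier at ωB97M-V/def2-TZVP//B3LYP-D3(BJ)/def2-SVP in the gas phase, in electronic energy, above the reactant at its lowest located minimum.

Zero-point energy comes next on the list, and with it the step has a 41.2 kcal/mol barrier at ωB97M-V/def2-TZVP//B3LYP-D3(BJ)/def2-SVP in the gas phase, in electronic energy with zero-point energy, above the reactant at its lowest located minimum. Going from electronic energy to electronic energy with zero-point energy at B3LYP-D3(BJ)/def2-SVP in the gas phase lowers the barrier, counted from the reactant at its lowest located minimum, by 5.6 kcal/mol.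

In enthalpy, the step has a 41.7 kcal/mol barrier at ωB97M-V/def2-TZVP//B3LYP-D3(BJ)/def2-SVP in the gas phase, in enthalpy, above the reactant at its lowest located minimum.

Then comes harmonic free energy, with a 40.5 kcal/mol barrier at ωB97M-V/def2-TZVP//B3LYP-D3(BJ)/def2-SVP in the gas phase, in free energy (harmonic, 1 atm), above the reactant at its lowest located minimum. Going from electronic energy to free energy (harmonic, 1 atm) at B3LYP-D3(BJ)/def2-SVP in the gas phase lowers the barrier, counted from the reactant at its lowest located minimum, by 6.3 kcal/mol.

The treatment of low modes after Grimme gives each vibration an entropy between that of a harmonic oscillator and that of a free rotor, nearer the rotor the softer the vibration, and it keeps zero-point energy and enthalpy harmonic. With this treatment, the step has a 40.5 kcal/mol barrier at ωB97M-V/def2-TZVP//B3LYP-D3(BJ)/def2-SVP in the gas phase, in free energy (low modes after Grimme, 1 atm), above the reactant at its lowest located minimum.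

Now the standard state. The harmonic treatment gives a 40.5 kcal/mol barrier at ωB97M-V/def2-TZVP//B3LYP-D3(BJ)/def2-SVP in the gas phase, in free energy (harmonic, 1 M), above the reactant at its lowest located minimum. The low-mode treatment gives a 40.5 kcal/mol barrier at ωB97M-V/def2-TZVP//B3LYP-D3(BJ)/def2-SVP in the gas phase, in free energy (low modes after Grimme, 1 M), above the reactant at its lowest located minimum.

Where does the count start? The minimum at the reactant end of the path is a starting point of its own. Counted from there, the step has a 45.3 kcal/mol barrier at ωB97M-V/def2-TZVP//B3LYP-D3(BJ)/def2-SVP in the gas phase, in electronic energy, above the minimum at the reactant end of the path.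

Where does the step lead?

The calculation has a 20.1 kcal/mol reaction energy at B3LYP-D3(BJ)/def2-SVP in the gas phase, in electronic energy, between the minima at the two ends of the path.

The calculation also has a 16.2 kcal/mol reaction energy at ωB97M-V/def2-TZVP//B3LYP-D3(BJ)/def2-SVP in the gas phase, in electronic energy, between the minima at the two ends of the path.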